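Trimethylsilyl member: `C[Si](C)(C)[C:1]1=[CH:4][CH2:2][C:6](=O)[O:3][C@@H:7]1C>>C[Si](C)(C)/[C:1](=[CH:7]\C)[CH:4]=[CH2:2].O=[C:6]=[O:3]`

Trifluoroacetyl member: `C[C@H:7]1[O:3][C:6](=O)[CH2:2][CH:4]=[C:1]1C(=O)C(F)(F)F>>C/[CH:7]=[C:1](\C(=O)C(F)(F)F)[CH:4]=[CH2:2].O=[C:6]=[O:3]`

Each of the two reactions drawn here, read from left to right, is a retro-hetero-Diels-Alder loss of carbon dioxide from a 3,6-dihydro-2-pyranone to a diene.

Same ring in the trimethylsilyl member and the trifluoroacetyl member: a six-membered cyclic ester built from C1, C4, C2, C6, O3 and C7, with a carbonyl on C6, a methyl on C7 and a ring double bond between C1 and C4. Same bond changes too. Two ring bonds break, C2-C6 and C7-O3, and no bond forms between atoms that start out unbonded. C2-C4 rises to a double bond. C1-C7 rises to a double bond. C4-C1 drops to a single bond. O3-C6 rises to a double bond, and C6 leaves with both its oxygens as carbon dioxide.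

The one changed group sits on C1. In the trimethylsilyl member, silicon is bonded directly to C1 and carries three methyl groups. In the trifluoroacetyl member, a carbonyl carbon is bonded directly to C1 and carries a trifluoromethyl group. C1 is an end of neither breaking bond, but it is bonded to C7, which is an end of C7-O3. Each reaction gives carbon dioxide plus an open-chain diene running C2, C4, C1, C7, with the group on the inner carbon C1 and the methyl on C7.

One set of geometries, from B3LYP-D3(BJ)/def2-SVP, serves both levels; either member's barrier starts from the reactant at its lowest located minimum; gaps of 1.0 kcal/mol or less are left uncalled; the numbers compared are electronic energies in the gas phase.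

At B3LYP-D3(BJ)/def2-SVP, the trimethylsilyl member has a barrier of 36.7 kcal/mol and the trifluoroacetyl member one of 38.1 kcal/mol, a gap of 1.4 kcal/mol with the trimethylsilyl member as the lower.

The barriers at ωB97M-V/def2-TZVP are 42.5 kcal/mol for the trimethylsilyl member and 43.7 kcal/mol for the trifluoroacetyl member; between the two lies a gap of 1.2 kcal/mol, the trimethylsilyl member being the lower.

From B3LYP-D3(BJ)/def2-SVP to ωB97M-V/def2-TZVP the trimethylsilyl member's barrier moves by +5.8 kcal/mol and the trifluoroacetyl member's by +5.6 kcal/mol; with its sign, as the trifluoroacetyl member's barrier less the trimethylsilyl member's, the gap reads +1.4 kcal/mol and then +1.2 kcal/mol: a move of 0.2 kcal/mol.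

Over 387 counted pairs, made of 306 reactions of this class, a barrier's move has a median size of 5.7 kcal/mol, a gap's move one of 0.6 kcal/mol, and eight of ten gaps move by no more than 1.3 kcal/mol; counted over the 267 pairs whose gap is called at B3LYP-D3(BJ)/def2-SVP: the same order at ωB97M-V/def2-TZVP in 226, the other order in none, too close to call in 41; this pair is one of those counted.

If a further pair of this class is in question, the estimate of the gap at ωB97M-V/def2-TZVP is the gap at B3LYP-D3(BJ)/def2-SVP, to within 1.3 kcal/mol in eight cases of ten; against a gap's 0.6 kcal/mol, a barrier's own median move is 5.7 kcal/mol: twice as much or more; these numbers are on the change of level alone, not on how true either level is.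

Here the gap moves by 0.2 kcal/mol, which is within the allowance of 1.3 kcal/mol; the pair's order holds: the trimethylsilyl member has the lower barrier at B3LYP-D3(BJ)/def2-SVP and at ωB97M-V/def2-TZVP.

How often such an estimate holds was counted on some computed cases of the class; for further cases it may hold less often.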